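Which bonds change when the diazo compound and the sulfonyl cyanide below combine, and what does the calculation give for the step?

In `COC(=O)[C:5](C#N)=[N+:7]=[N-:9]`, C5 bears a methyl ester group and a cyano group; it is also the carbon end of the diazo unit, double-bonded to N7, which carries a positive formal charge and is double-bonded to the terminal N9 with its negative formal charge. In `O=S(=O)(c1ccc(Cl)cc1)[C:1]#[N:3]`, C1 is attached to a sulfonyl group, whose sulfur also carries two oxygens and a para-chlorophenyl ring, and C1 is triple-bonded to the terminal N3. The product side is the single molecule `COC(=O)[C@@:5]1(C#N)[N:7]=[N:9][N:3]=[C:1]1S(=O)(=O)c1ccc(Cl)cc1`. As drawn, from left to right, this step is a 1,3-dipolar cycloaddition of a diazo compound to a cyano group.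

The reacting cyano group is the one on sulfur, with C1 and N3 as its two atoms. Two bonds are new on the product side: C5-C1 forms between the diazo carbon and the cyano carbon, and N9-N3 forms between the two terminal nitrogens. No link between two atoms is gone in the drawing; what is lost is multiplicity. C5-N7 drops to a single bond, and C1-N3 is drawn as a double bond in the product. The product contains a ring of five atoms, three nitrogens in a row and two carbons. The formal charges on N7 and N9 are absent from the drawn product. C5 has four neighbours there, the ester carbon, the cyano carbon, N7 and C1, and is drawn with a defined configuration. C1 has three neighbours there: sulfur, C5 and N3.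

The geometries come from B3LYP-D3(BJ)/def2-SVP and stay the same at both levels; electronic energies in the gas phase are used throughout; a reaction energy is the difference between the separate, relaxed molecules of the two sides. The reaction energy of this step is -3.6 kcal/mol at B3LYP-D3(BJ)/def2-SVP, 3.3 kcal/mol at B3LYP-D3(BJ)/def2-TZVP, a shift of +6.9 kcal/mol; the two levels give the reaction energy opposite signs. In this class, with 64 steps counted, the shift has its median at +4.6 kcal/mol; +3.6 kcal/mol to +6.8 kcal/mol holds eight of ten; this step is not among those counted; it lies over that span. On a further step of the class, its reaction energy at B3LYP-D3(BJ)/def2-SVP plus 4.6 kcal/mol stands for the one at B3LYP-D3(BJ)/def2-TZVP, give or take 2.2 kcal/mol (how far that span reaches from its median); what the margin covers is the shift's spread among the counted steps, not the error of either level. This step by the rule: -3.6 kcal/mol plus 4.6 kcal/mol comes to 1.0 kcal/mol; the calculation at B3LYP-D3(BJ)/def2-TZVP has 3.3 kcal/mol, a gap of 2.3 kcal/mol, outside the margin; if the 4.6 kcal/mol is left out, the gap comes to 6.9 kcal/mol. B3LYP-D3(BJ)/def2-TZVP puts this step's reaction energy too high: on the same geometries ωB97M-V/def2-TZVP gives -4.3 kcal/mol. Whether the step is uphill or downhill therefore depends on the level.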